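Read from the structures, one partner carries a fluorine and a hydrogen on its terminal carbon, the other an ethyl and a methyl group on its terminal carbon: `O=[C:8]=[CH:7]F.CCC(C)=[C:9]=[O:6]>>CC/C(C)=[C:9]1/[C@H:7](F)[C:8](=O)[O:6]1`. The step drawn here, read from left to right, is a [2+2] cycloaddition of two ketenes to a 4-alkylidene beta-lactone (the diketene type).

In `O=[C:8]=[CH:7]F` the atom C7 bears the fluorine and the hydrogen and is double-bonded to C8, the central carbon of this ketene, whose second double bond goes to an unlabelled oxygen. In `CCC(C)=[C:9]=[O:6]` the central carbon is C9, double-bonded on one side to O6 and on the other to an unlabelled carbon. That unlabelled carbon bears the ethyl and the methyl group, and these two groups stand one bond away from C9. Each molecule offers two reacting atoms: C7 and C8 from the fluorinated ketene, C9 and O6 from the other.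

Two bonds form, both between the molecules. C7-C9 joins the fluorine-bearing carbon to the central carbon of the other ketene, and C8-O6 joins the central carbon of the fluorinated ketene to the oxygen of the other. C7-C8 drops to a single bond, and C9-O6 drops to a single bond. The carbon bearing the ethyl and methyl groups keeps its double bond to C9, and C8 keeps its double bond to the unlabelled oxygen.

New in `CC/C(C)=[C:9]1\[O:6][C:8](=O)[C@H:7]1F` is the four-membered ring closed through C7-C9 and C8-O6. In it C8 is the carbonyl carbon of the lactone, O6 is the ring oxygen, C9 carries the exocyclic double bond, and C7, with its fluorine and hydrogen, is a stereocentre drawn with one configuration.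

Both barriers are electronic energies in the gas phase, counted from the separated molecules, on geometries from B3LYP-D3(BJ)/def2-SVP. At M06-2X/def2-TZVP this step's barrier is 16.1 kcal/mol, at ωB97M-V/def2-TZVP 14.3 kcal/mol: a move by -1.8 kcal/mol. For that change the class's median is -0.9 kcal/mol over 266 steps computed alike; eight of ten lie between -1.8 kcal/mol and -0.3 kcal/mol; this step lies at the lower edge of that span. What to allow for on a next step of this class computed alike: 0.9 kcal/mol around the barrier at M06-2X/def2-TZVP with the class's median added, as in eight of ten or more of these steps. Held against this step: the sum, 15.2 kcal/mol, lies 0.9 kcal/mol from the barrier at ωB97M-V/def2-TZVP, 14.3 kcal/mol: inside the allowance.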